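`CC/[CH:2]=[N+:6](/C)[O-:4].FC(F)(F)[C:1]#[CH:5]`

An ethyl group and one hydrogen sit on C2 of `CC/[CH:2]=[N+:6](/C)[O-:4]`, and a methyl group and O4 sit on N6. C2 is double-bonded to N6, which has three neighbours and bears the formal positive charge. O4 bears the formal negative charge and has N6 as its one neighbour. In `FC(F)(F)[C:1]#[CH:5]`, a trifluoromethyl group sits on C1 and one hydrogen sits on C5, the open end of the carbon chain. C1 has no hydrogen of its own. The whole change is drawn as `CC/[CH:2]=[N+:6](/C)[O-:4].FC(F)(F)[C:1]#[CH:5]>>CC[C@@H:2]1[N:6](C)[O:4][C:1](C(F)(F)F)=[CH:5]1`. Two bonds form between the two molecules. C2-C5 forms between the carbon that bears the ethyl group and the end of the triple bond that bears hydrogen, and O4-C1 forms between the oxygen and the carbon that bears the trifluoromethyl group. In the same step, C2-N6 drops to a single bond and C5-C1 drops to a double bond. At the transition state, the reacting atoms C2, N6, O4, C1 and C5 form a ring of five atoms. The product `CC[C@H:2]1[CH:5]=[C:1](C(F)(F)F)[O:4][N:6]1C` contains a ring of five atoms, running from C2 through N6, O4, C1 and C5 and back to C2. The ethyl group stays on C2, which keeps its hydrogen and is drawn as a stereocentre. The methyl group stays on N6, and the ring nitrogen is neutral in the product. O4 is also neutral and links N6 to C1 as a ring oxygen. The trifluoromethyl group stays on C1, which is double-bonded to C5, and C5 keeps its hydrogen. The product therefore has no formal charges. This reaction's class has a card, which rests on 34 reactions of our own computing; each is, as drawn, a 1,3-dipolar cycloaddition of a nitrone to an alkyne, and has a path that joins its two ends; all of them are computed here along the path that bonds the substituted carbon of the alkyne to the oxygen end of the dipole, and vary in the group on the nitrone's carbon and in the group on the triple bond. At ωB97M-V/def2-TZVP//B3LYP-D3(BJ)/def2-SVP in the gas phase, all energies are electronic; a barrier counts from the separated molecules. From 8.3 kcal/mol to 14.9 kcal/mol run the middle eight tenths of the card's barriers; the median of all is 10.7 kcal/mol. Tried on its own members, each left out in turn, the median of the others misses the calculated barrier by 1.8 kcal/mol on the mean; 65% of these estimates lie within two kcal/mol. For this reaction the estimate, the median of the other members, is 10.7 kcal/mol. The barrier from the calculation itself is 9.2 kcal/mol. Among the card's barriers this one lies inside the span that holds eight of ten. At 1.5 kcal/mol too high, the estimate's miss is about as large as the card's mean error of 1.8 kcal/mol. At the saddle point, for C2-C5 the card's middle eight tenths run from 2.05 Å to 2.23 Å, the card's estimate is 2.17 Å, the calculated length 2.23 Å; for O4-C1 the card's middle eight tenths run from 2.03 Å to 2.27 Å, the card's estimate is 2.11 Å, the calculated length 2.11 Å. The saddle point is early, judged by how far the bond changes have come.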